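`C[S@@:6](=O)[O:3][CH2:4][C:9](C(F)(F)F)=[CH2:7]`

Two bonds have to change hands in this step: C7-S6 has to form and C4-O3 has to break. The reaction as drawn is `C[S@@:6](=O)[O:3][CH2:4][C:9](C(F)(F)F)=[CH2:7]>>C[S@:6](=O)([CH2:7][C:9](C(F)(F)F)=[CH2:4])=[O:3]`. As drawn, from left to right, this step is a [2,3] rearrangement of an allyl sulfinate to an allyl sulfone.

On the left, S6 carries a methyl group, a doubly bonded oxygen and O3. O3 leads on to the methylene carbon C4, and C4 is joined to C9. C9 bears the trifluoromethyl group and is doubly bonded to the methylene end C7. On the right, S6 keeps its methyl group and both oxygens, and C7 stands on S6 as a methylene group joined to C9, while C4 is the terminal methylene carbon of the new double bond to C9. In the drawing, C9-C4 rises to a double bond, C7-C9 drops to a single bond and O3-S6 rises to a double bond. S6 has three neighbours on the left and four on the right. The atoms S6, O3, C4, C9 and C7 make up the reacting chain, and at the transition state they form a ring of five atoms.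

The drawing leaves open where along this change the transition state comes and what height it reaches. Unless something else is named, an energy here is an electronic energy at B3LYP-D3(BJ)/def2-SVP in the gas phase, and a barrier is counted from the minimum at the reactant end of the path. The bond orders are of Wiberg's kind, in the IAO basis.

The bonds to watch along the path are C7-S6 and C4-O3, and at 24% of the stretch of the path in which the bonds change the electronic energy at B3LYP-D3(BJ)/def2-SVP in the gas phase is 29.3 kcal/mol above the minimum at the reactant end of the path, with C7-S6 at 2.52 Å (bond order 0.16), C4-O3 at 1.72 Å (0.71). Where does the transition state lie? The transition state comes at 39% of the stretch of the path in which the bonds change. How far have the bond changes come there? Judged by how far the bond changes have come at the transition state, 47% on average (under 40% early, over 60% late), the transition state is central; the per cent of the stretch says where it lies on the way, which is another measure. How high is the saddle point? The calculation arrives at a barrier in electronic energy above the minimum at the reactant end of the path at B3LYP-D3(BJ)/def2-SVP in the gas phase that comes to 34.1 kcal/mol, set beside a barrier in electronic energy above the minimum at the reactant end of the path at ωB97M-V/def2-TZVP//B3LYP-D3(BJ)/def2-SVP in the gas phase that comes to 33.9 kcal/mol. Along the path the bonds change in one stage.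

How do C7-S6 and C4-O3 stand beyond the transition state? At 76% of the stretch of the path in which the bonds change the electronic energy at B3LYP-D3(BJ)/def2-SVP in the gas phase is 21.4 kcal/mol above the minimum at the reactant end of the path, with C7-S6 at 2.12 Å (bond order 0.56), C4-O3 at 2.39 Å (0.09). The point at 76% of that stretch is not the path's end: its energy stands 18.8 kcal/mol above the minimum at the product end of the path. The step has a reaction energy of 2.6 kcal/mol in electronic energy between the minima at the two ends of the path at B3LYP-D3(BJ)/def2-SVP in the gas phase. Oxidised sulfur needs a larger basis than def2-SVP. This step's reaction energy is better taken from ωB97M-V/def2-TZVP, which on the same geometries gives -11.9 kcal/mol. In electronic energy the step is therefore downhill, not uphill.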